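A: Here is the step as drawn: `CCC[C:2](=O)[O:6]/[C:4](C)=[CH:3]\[C:8](CC)=[O:1]>>CCC[C:2](=O)[O:1]/[C:8](CC)=[CH:3]\[C:4](C)=[O:6]`. On the left, C2 carries a propyl chain and its carbonyl oxygen, and O6 ties it to C4. C4 bears a methyl group and is double-bonded to C3, which holds one hydrogen. C3 is joined to C8, which bears an ethyl group and the ketone oxygen O1.

B: What must change to reach the right side?

A: O1-C2 forms and O6-C2 breaks. The acyl group passes from O6 to O1. C8-C3 rises to a double bond, C3-C4 drops to a single bond, C4-O6 rises to a double bond, and O1-C8 drops to a single bond.

A: As drawn, from left to right, this step is a 1,5-shift of an acyl group between the two oxygens of an enol ester of a 1,3-dicarbonyl compound.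

B: Where do the structures come from?

A: The saddle point and the minima on both sides were optimised at B3LYP-D3(BJ)/def2-SVP. Every other level is a single point on those structures.

B: How high is the barrier there, what is the reaction energy, and how far do the numbers differ from level to level?

A: Barriers are counted from the reactant at its lowest located minimum; unless something else is named they are given in electronic energy, in the gas phase, at B3LYP-D3(BJ)/def2-SVP. The calculation gives a 13.4 kcal/mol barrier in electronic energy above the reactant at its lowest located minimum at B3LYP-D3(BJ)/def2-SVP in the gas phase. The step comes with a 0.8 kcal/mol reaction energy in electronic energy between the separate, relaxed molecules of the two sides at B3LYP-D3(BJ)/def2-SVP in the gas phase.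

B: Start with B3LYP/6-31G(d). What does it give?

A: Its single point yields a 12.6 kcal/mol barrier in electronic energy above the reactant at its lowest located minimum at B3LYP/6-31G(d)//B3LYP-D3(BJ)/def2-SVP in the gas phase. Beside that stands a 1.1 kcal/mol reaction energy in electronic energy between the separate, relaxed molecules of the two sides at B3LYP/6-31G(d)//B3LYP-D3(BJ)/def2-SVP in the gas phase. Set against B3LYP-D3(BJ)/def2-SVP, B3LYP/6-31G(d)//B3LYP-D3(BJ)/def2-SVP moves the barrier, counted from the reactant at its lowest located minimum, by 0.8 kcal/mol, which counts as about the same, both in electronic energy in the gas phase.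

B: Now PBE0-D3(BJ)/def2-SVP, and after it PBE0-D3(BJ)/def2-TZVP.

A: The first of these yields a 13.6 kcal/mol barrier in electronic energy above the reactant at its lowest located minimum at PBE0-D3(BJ)/def2-SVP//B3LYP-D3(BJ)/def2-SVP in the gas phase. Its reaction energy entry is a 0.9 kcal/mol reaction energy in electronic energy between the separate, relaxed molecules of the two sides at PBE0-D3(BJ)/def2-SVP//B3LYP-D3(BJ)/def2-SVP in the gas phase. Set against B3LYP-D3(BJ)/def2-SVP, PBE0-D3(BJ)/def2-SVP//B3LYP-D3(BJ)/def2-SVP moves the barrier, counted from the reactant at its lowest located minimum, by 0.2 kcal/mol, which counts as about the same, both in electronic energy in the gas phase. The second yields a 12.8 kcal/mol barrier in electronic energy above the reactant at its lowest located minimum at PBE0-D3(BJ)/def2-TZVP//B3LYP-D3(BJ)/def2-SVP in the gas phase. With it comes a 0.5 kcal/mol reaction energy in electronic energy between the separate, relaxed molecules of the two sides at PBE0-D3(BJ)/def2-TZVP//B3LYP-D3(BJ)/def2-SVP in the gas phase. Set against B3LYP-D3(BJ)/def2-SVP, PBE0-D3(BJ)/def2-TZVP//B3LYP-D3(BJ)/def2-SVP moves the barrier, counted from the reactant at its lowest located minimum, by 0.6 kcal/mol, which counts as about the same, both in electronic energy in the gas phase.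

B: Which levels remain, and what do they give?

A: Two remain. One single point returns a 15.5 kcal/mol barrier in electronic energy above the reactant at its lowest located minimum at ωB97X-D/def2-TZVP//B3LYP-D3(BJ)/def2-SVP in the gas phase. Alongside it stands a 0.3 kcal/mol reaction energy in electronic energy between the separate, relaxed molecules of the two sides at ωB97X-D/def2-TZVP//B3LYP-D3(BJ)/def2-SVP in the gas phase. Set against B3LYP-D3(BJ)/def2-SVP, ωB97X-D/def2-TZVP//B3LYP-D3(BJ)/def2-SVP raises the barrier, counted from the reactant at its lowest located minimum, by 2.1 kcal/mol, both in electronic energy in the gas phase. The other returns a 17.2 kcal/mol barrier in electronic energy above the reactant at its lowest located minimum at M06-2X/6-311+G(d,p)//B3LYP-D3(BJ)/def2-SVP in the gas phase. With that comes a 0.5 kcal/mol reaction energy in electronic energy between the separate, relaxed molecules of the two sides at M06-2X/6-311+G(d,p)//B3LYP-D3(BJ)/def2-SVP in the gas phase. Set against B3LYP-D3(BJ)/def2-SVP, M06-2X/6-311+G(d,p)//B3LYP-D3(BJ)/def2-SVP raises the barrier, counted from the reactant at its lowest located minimum, by 3.7 kcal/mol, both in electronic energy in the gas phase.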